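Let us start with what all four paths share. The diene is `N#C[C:6]([CH:9]=[CH2:8])=[CH2:3]`, with the cyano group on C6, and the alkene is `C[C:7]([N+](=O)[O-])=[CH2:1]`, with the methyl and nitro groups on C7 and a plain methylene at C1. In every path the reacting atoms form a ring of six atoms at the saddle point, two new carbon-carbon bonds close a cyclohexene, and the ring double bond ends up between C9 and C6. C8-C9 drops to a single bond, C6-C3 drops to a single bond, C7-C1 drops to a single bond, and C9-C6 rises to a double bond.

Now the fork. In the meta pairing, C8-C1 forms and C3-C7 forms, written out as `N#C[C:6]([CH:9]=[CH2:8])=[CH2:3].C[C:7]([N+](=O)[O-])=[CH2:1]>>C[C@:7]1([N+](=O)[O-])[CH2:3][C:6](C#N)=[CH:9][CH2:8][CH2:1]1`. In the para pairing the alkene is turned round: C8-C7 forms and C3-C1 forms, which gives `C[C@@]1([N+](=O)[O-])CC=C(C#N)CC1` on the endo para path and `C[C@]1([N+](=O)[O-])CC=C(C#N)CC1` on the exo para path. These two drawings are mirror images, and the hand shown is arbitrary: each path gives both enantiomers. Each pairing comes in an exo and an endo version, and that makes our four. The open questions go on the board. How long are the two new bonds at each saddle point? How far has each one come? How high is each barrier from the common zero? And do the four products differ in energy?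

One convention before we speak of progress: bond orders are Wiberg bond orders in the IAO basis, at B3LYP-D3(BJ)/def2-SVP.

We take exo meta to begin with. Its saddle point shows C8-C1 at 2.17 Å and C3-C7 at 2.41 Å at the transition state of the exo meta path. On the progress scale, C8-C1 stands at 38% of its change in bond order, and C3-C7 stands at 26% of its change in bond order.

Next comes endo para. Here C8-C7 at the transition state of the endo para path, 2.55 Å, is longer than C3-C1, 2.08 Å. In terms of bond order, C3-C1 stands at 44% of its change in bond order at the transition state of the endo para path, and C8-C7 stands at 21% of its change in bond order.

Then exo para, with the same two bonds as its endo sibling. The optimised structure has C8-C7 at 2.56 Å and C3-C1 at 2.07 Å at the transition state of the exo para path. As for the sequence, at the transition state of the exo para path, C8-C7 is less advanced than C3-C1.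

Endo meta completes the set. In this one C8-C1 at the transition state of the endo meta path, 2.16 Å, is shorter than C3-C7, 2.41 Å. Its progress values: C8-C1 stands at 38% of its change in bond order at the transition state of the endo meta path, and C3-C7 stands at 25% of its change in bond order.

Where along the way do these saddle points lie? In the calculation, the transition state is early in all four paths.

Now we need energies, and for them a convention: the level is ωB97M-V/def2-TZVP//B3LYP-D3(BJ)/def2-SVP in the gas phase and the energies are given in electronic energy, unless something else is named; a barrier is counted from the separated molecules.

Exo meta has a 17.6 kcal/mol barrier in electronic energy above the separated molecules at ωB97M-V/def2-TZVP//B3LYP-D3(BJ)/def2-SVP in the gas phase on the exo meta path. Endo para comes to a 17.8 kcal/mol barrier in electronic energy above the separated molecules at ωB97M-V/def2-TZVP//B3LYP-D3(BJ)/def2-SVP in the gas phase on the endo para path. Exo para shows a 17.5 kcal/mol barrier in electronic energy above the separated molecules at ωB97M-V/def2-TZVP//B3LYP-D3(BJ)/def2-SVP in the gas phase on the exo para path. For endo meta we write down an 18.6 kcal/mol barrier in electronic energy above the separated molecules at ωB97M-V/def2-TZVP//B3LYP-D3(BJ)/def2-SVP in the gas phase on the endo meta path. Across the four, the calculation finds a range of 1.1 kcal/mol between the lowest and the highest value of the barrier in electronic energy above the separated molecules at ωB97M-V/def2-TZVP//B3LYP-D3(BJ)/def2-SVP in the gas phase in the series.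

What about the products? Computed for all four, in rising order of the reaction energy in electronic energy between the separate, relaxed molecules of the two sides at ωB97M-V/def2-TZVP//B3LYP-D3(BJ)/def2-SVP in the gas phase: the endo meta path, -50.8 kcal/mol, and the exo meta path, -50.8 kcal/mol, and the endo para path, -50.7 kcal/mol, and the exo para path, -50.7 kcal/mol, about the same.

Back to the barriers, pair by pair. For the two para paths, the barrier in electronic energy above the separated molecules at ωB97M-V/def2-TZVP//B3LYP-D3(BJ)/def2-SVP in the gas phase of the endo para path and that of the exo para path lie 0.3 kcal/mol apart, which counts as about the same. For the two endo paths, the barrier in electronic energy above the separated molecules at ωB97M-V/def2-TZVP//B3LYP-D3(BJ)/def2-SVP in the gas phase on the endo meta path, 18.6 kcal/mol, and that on the endo para path, 17.8 kcal/mol, are about the same. For the two exo paths, the barrier in electronic energy above the separated molecules at ωB97M-V/def2-TZVP//B3LYP-D3(BJ)/def2-SVP in the gas phase of the exo meta path and that of the exo para path lie 0.1 kcal/mol apart, which counts as about the same. The verdict we write at the bottom of the board: the exo para path and the exo meta path lie too close to name a winner.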